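Student: If I quote a barrier for this step, how much does the number depend on the level at which it is taken?

Let us begin with the structures. In `C[CH2:3]C` the carbon C3 carries two methyl groups and the hydrogen H3. In `C[C-:6]=[N+:7]=[N:9]O` the carbon C6 bears a methyl group and a formal negative charge, its neighbour N7 bears a formal positive charge, and the end nitrogen N9 carries a hydroxyl group. The product is `C/[C:6](=[N:7]/[NH:9]O)[CH:3](C)C`. Reading one side against the other, C3-H3 breaks, C3-C6 forms and N9-H3 forms. The isopropyl carbon ends up on C6 and its former hydrogen on N9, while the hydroxyl group stays where it was. At the saddle point the reacting atoms form a ring of five atoms: C3, H3, N9, N7 and C6.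

The saddle point and the minima on both sides of it were optimised at B3LYP-D3(BJ)/def2-SVP, and every other level here is a single point on those geometries. That leaves the questions you are asking. Which way does the barrier move on going to each of the other levels, and by how much? What does the dispersion term alone do to it?

A convention is needed before any number: energies are given in electronic energy at B3LYP-D3(BJ)/def2-SVP in the gas phase, unless something else is named, and a barrier is counted from the separated molecules.

Take the dispersion term to start with. The calculation gives that at B3LYP-D3(BJ)/def2-SVP, in electronic energy, the D3(BJ) dispersion term lowers the barrier, counted from the separated molecules, by 6.1 kcal/mol.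

Now we turn to the two remaining levels. According to the calculation, going from B3LYP-D3(BJ)/def2-SVP to M06-2X/def2-TZVP//B3LYP-D3(BJ)/def2-SVP, in electronic energy in the gas phase, raises the barrier, counted from the separated molecules, by 4.4 kcal/mol. For the remaining level the calculation gives that going from B3LYP-D3(BJ)/def2-SVP to ωB97M-V/def2-TZVP//B3LYP-D3(BJ)/def2-SVP, in electronic energy in the gas phase, raises the barrier, counted from the separated molecules, by 3.0 kcal/mol.

Now the barriers themselves, each with the name that goes with it when you quote one. The calculation gives that with the saddle point and the minima on both sides kept as optimised at B3LYP-D3(BJ)/def2-SVP, the barrier in electronic energy above the separated molecules in the gas phase comes to 37.5 kcal/mol at B3LYP-D3(BJ)/def2-SVP, 43.6 kcal/mol at B3LYP/def2-SVP, 41.9 kcal/mol at M06-2X/def2-TZVP and 40.5 kcal/mol at ωB97M-V/def2-TZVP.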